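`CN(C)[C:6]([O:9][C@H:3](C=O)[CH:4]=[CH2:2])=[CH2:7]`

A: C7-C2 forms and O9-C3 breaks; those are the two bonds that the drawing asks for in `CN(C)[C:6]([O:9][C@H:3](C=O)[CH:4]=[CH2:2])=[CH2:7]`. Around them C6-O9 rises to a double bond, C3-C4 rises to a double bond, C7-C6 drops to a single bond and C4-C2 drops to a single bond. What comes out is `CN(C)[C:6](=[O:9])[CH2:7][CH2:2]/[CH:4]=[CH:3]/C=O`.

B: Let me read the connectivity. C6 carries the dimethylamino group, the methylene end C7 and O9. O9 is tied to C3, which bears the aldehyde group and the vinyl unit made of C4 and C2. And the shape where the bonds change?

A: At the saddle point the reacting atoms form a ring of six atoms, a boat, with the aldehyde's carbonyl group s-cis to the forming C3-C4 double bond. That geometry and the minima on both sides were optimised at B3LYP-D3(BJ)/def2-SVP in the gas phase.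

B: Then the open questions. How high is the barrier at the geometry's own level? What do the other levels give as single points on those structures? And how does the reaction energy come out?

A: The convention comes before any number: unless something else is named, an energy here is an electronic energy at B3LYP-D3(BJ)/def2-SVP in the gas phase, and a barrier is counted from the reactant at its lowest located minimum. For the climb to the boat, the calculation finds a barrier in electronic energy above the reactant at its lowest located minimum at B3LYP-D3(BJ)/def2-SVP in the gas phase that comes to 18.1 kcal/mol. Across the step it finds a reaction energy in electronic energy between the separate, relaxed molecules of the two sides at B3LYP-D3(BJ)/def2-SVP in the gas phase that comes to -40.4 kcal/mol.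

B: Take the next level by name, please.

A: There the single points yield a barrier in electronic energy above the reactant at its lowest located minimum at B3LYP/6-31G(d)//B3LYP-D3(BJ)/def2-SVP in the gas phase that comes to 20.3 kcal/mol. As for the shift, set against B3LYP-D3(BJ)/def2-SVP, B3LYP/6-31G(d)//B3LYP-D3(BJ)/def2-SVP raises the barrier, counted from the reactant at its lowest located minimum, by 2.2 kcal/mol, both in electronic energy in the gas phase. The energy of the step is a reaction energy in electronic energy between the separate, relaxed molecules of the two sides at B3LYP/6-31G(d)//B3LYP-D3(BJ)/def2-SVP in the gas phase that comes to -43.1 kcal/mol.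

B: And the remaining one?

A: On the same structures we have a barrier in electronic energy above the reactant at its lowest located minimum at ωB97X-D/def2-TZVP//B3LYP-D3(BJ)/def2-SVP in the gas phase that comes to 26.0 kcal/mol. For the step as a whole there is a reaction energy in electronic energy between the separate, relaxed molecules of the two sides at ωB97X-D/def2-TZVP//B3LYP-D3(BJ)/def2-SVP in the gas phase that comes to -41.0 kcal/mol.

B: What is its shift against the geometry's own level?

A: Set against B3LYP-D3(BJ)/def2-SVP, ωB97X-D/def2-TZVP//B3LYP-D3(BJ)/def2-SVP raises the barrier, counted from the reactant at its lowest located minimum, by 7.9 kcal/mol, both in electronic energy in the gas phase.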